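`C=C/[CH:6]=[N+:2](\C)[CH2-:7].c1ccc([C:4]#[CH:5])nc1>>C=C[C@H:6]1[N:2](C)[CH2:7][CH:5]=[C:4]1c1ccccn1`

`C=C/[CH:6]=[N+:2](\C)[CH2-:7].COC[C:4]#[CH:5]>>C=C[C@H:6]1[N:2](C)[CH2:7][CH:5]=[C:4]1COC`

One class holds both reactions shown: taken from left to right as drawn, either one is a 1,3-dipolar cycloaddition of an azomethine ylide to an alkyne.

One group separates the two structures: the 2-pyridyl member has a 2-pyridyl ring on C4 where the methoxymethyl member has a methoxymethyl group. The left-hand side of each reaction holds two molecules. One is the azomethine ylide, the same in both members, with a positive charge on N2, a negative charge on C7 and a C6-N2 double bond; a vinyl group stands on C6. The other is a terminal alkyne, with the triple bond C4-C5 and a hydrogen on C5. The right-hand side of each reaction is one neutral molecule, built on a five-membered ring of N2, C6, C4, C5 and C7. Two bonds are new in it, C6-C4 and C7-C5. C6-N2 is a single bond there, C4-C5 is a double bond, and the two formal charges are gone. On both sides the changed group is bonded directly to C4, an atom whose bonds change: an alkyne carbon on the left, a ring carbon bonded to C6 on the right. The ring nitrogen of the 2-pyridyl group and the oxygen of the methoxymethyl group each stand one atom away from C4.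

Right-hand side less left-hand side, taken between the separate, relaxed molecules of the two sides: that is either member's reaction energy; the structures of reactants and products were optimised once, at B3LYP-D3(BJ)/def2-SVP, and both levels use them; the four reaction energies are electronic energies, computed for the gas phase; reaction energies are ranked with their signs, the more negative being the lower, and not ranked at 1.0 kcal/mol or less apart. The 2-pyridyl member's reaction energy at M06-2X/def2-TZVP amounts to -79.8 kcal/mol, the methoxymethyl member's to -78.1 kcal/mol; the difference comes to 1.7 kcal/mol, and the lower value belongs to the 2-pyridyl member. For the reaction energy at ωB97M-V/def2-TZVP the calculation returns -86.4 kcal/mol for the 2-pyridyl member and -84.7 kcal/mol for the methoxymethyl member: a difference of 1.7 kcal/mol, and the 2-pyridyl member lies lower. The methoxymethyl member's reaction energy less the 2-pyridyl member's equals the energy of an exchange on paper, in which the methoxymethyl member's reaction runs forwards and the 2-pyridyl member's backwards. Between M06-2X/def2-TZVP and ωB97M-V/def2-TZVP the shifts in reaction energy are -6.6 kcal/mol for the 2-pyridyl member, -6.6 kcal/mol for the methoxymethyl member; the difference is +1.7 kcal/mol both times: unchanged to the tenth. In this class, where 876 pairs of 582 reactions are counted, this change of level shifts a reaction energy by 5.6 kcal/mol and the difference within a pair by 0.4 kcal/mol, median sizes; in eight pairs out of ten the difference changes by at most 0.9 kcal/mol; 762 pairs can be ranked at M06-2X/def2-TZVP, and at ωB97M-V/def2-TZVP the ranking is unchanged in 750, reversed in none and lost, as too close, in 12; this pair was itself counted for the class. For one more pair from the class, the difference at M06-2X/def2-TZVP is kept as the estimate at ωB97M-V/def2-TZVP, with 0.9 kcal/mol either way covering eight cases out of ten; the lower member stays the lower in 750 of 762 pairs that can be ranked; for a single reaction energy the median shift is 5.6 kcal/mol: at least twice a difference's 0.4 kcal/mol; agreement between the two settings is counted; the accuracy of either level is a separate matter. The rule holds exactly here: the difference is the same to the tenth at both settings; the 2-pyridyl member stays the lower member, at M06-2X/def2-TZVP and at ωB97M-V/def2-TZVP.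

How often such an estimate holds was counted on some computed cases of the class; for further cases it may hold less often.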